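The forecaster thought first of polarity. I set the drawing down before anything else: `C[CH:8]=[N+:1]=[N-:4].c1coc(C[C:3]#[CH:9])n1>>C[C@H:8]1[N:1]=[N:4][C:3](Cc2ncco2)=[CH:9]1`.

As drawn, from left to right, this step is a 1,3-dipolar cycloaddition of a diazo compound to an alkyne.

Partner A is `C[CH:8]=[N+:1]=[N-:4]`, which bears N1, N4 and C8, and partner B is `[CH:9]#[C:3]Cc1ncco1`, which bears C3 and C9.

I read the structures one atom at a time. C8 carries a methyl group and one hydrogen, and it is joined to N1. N1 is joined to N4. C9 is the terminal carbon of the alkyne. C3 is the internal carbon, and a methylene link joins it to the oxazole ring. C8-C9 forms. N4-C3 forms. That closes a ring of five atoms: C8, N1, N4, C3 and C9. In the product N1 and N4 are doubly bonded, and so are C3 and C9, while C8-N1 has dropped from a double to a single bond. C8 is a stereocentre there, still with its methyl group.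

Now the reasoning from those structures. The forecaster reasoned that C8 should be the nucleophilic end of partner A and N4 the electrophilic end. It reasoned that the methyl group on C8 should raise that nucleophilicity. It judged the alkyne of partner B to be essentially unactivated. It expected a noticeably asynchronous saddle point from such a polarised partner. It expected C8-C9 to be considerably more developed than N4-C3. The forecaster thought the oxazolylmethyl group on C3 would act as a weak spectator, and it thought that group would stretch N4-C3 slightly. The forecaster reasoned that the unactivated alkyne would keep the free energy cost up. It argued that tightening two loosely bound partners into a ring would add to that cost. It expected a strongly exergonic reaction, and it concluded that the saddle point should sit early. Both forming bonds should still be long there, and the alkyne should be bent only modestly.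

Those are the expectations. I make a plan and stick to it: geometry, bond orders, charge, orbitals, energy.

Geometry comes up now. The optimised saddle point has a C8-C9 distance of 2.24 Å at the transition state. The forecast of 2.20 Å for C8-C9 proved 0.04 Å too short, which counts as a hit.

I move across the ring to the nitrogen side. There the structure has an N4-C3 distance of 2.39 Å. The forecast of 2.50 Å for N4-C3 proved 0.11 Å too long, which counts as a hit.

For scale I need the finished ring. It has a C8-C9 distance of 1.49 Å at the product end of the path and an N4-C3 distance of 1.44 Å.

Next I want to know how far the bonds have come. Charges are IAO charges and bond orders are Wiberg bond orders in the IAO basis, at B3LYP-D3(BJ)/def2-SVP. The two new links carry a C8-C9 bond order of 0.30 at the transition state and an N4-C3 bond order of 0.22. Among the bonds already present there are a C8-N1 bond order of 1.32, a C9-C3 bond order of 2.59 and an N1-N4 bond order of 2.29. C8-C9 stands at 29% of its change in bond order, and N4-C3 stands at 20% of its change in bond order. On average the two forming bonds stand at 25% of their change in bond order. Along the path the bonds change in one stage. The blind forecast that the transition state would be early holds: the saddle point is early.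

Charge is next on my list. Partner A has given up 0.11 e of charge at the transition state, and partner B has taken up 0.11 e of charge at the transition state.

Then the orbitals of the two partners. Partner A has the HOMO of partner A at -5.7 eV at B3LYP-D3(BJ)/def2-SVP and the LUMO of partner A at -1.2 eV at B3LYP-D3(BJ)/def2-SVP. Partner B has the HOMO of partner B at -6.9 eV at B3LYP-D3(BJ)/def2-SVP and the LUMO of partner B at -0.3 eV at B3LYP-D3(BJ)/def2-SVP. The gap from the HOMO of partner A to the LUMO of partner B at B3LYP-D3(BJ)/def2-SVP, 5.4 eV, is smaller than the gap from the HOMO of partner B to the LUMO of partner A at B3LYP-D3(BJ)/def2-SVP, 5.7 eV.

That leaves the energy, and I fix the terms before I use any figure. Energies are given in free energy (harmonic, 1 atm) at ωB97M-V/def2-TZVP//B3LYP-D3(BJ)/def2-SVP in the gas phase and a barrier is counted from the complex of the two partners, unless something else is named.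

Each partner pays a price to reach the saddle point. The electronic distortion energy of partner B at B3LYP-D3(BJ)/def2-SVP in the gas phase, 8.0 kcal/mol, is smaller than that of partner A, 14.9 kcal/mol. I put the pieces of that price side by side with what the partners win back. The 14.9 kcal/mol of electronic energy to distort partner A, the 8.0 kcal/mol of electronic energy to distort partner B and the electronic interaction energy of -12.7 kcal/mol between them add up to the barrier of 10.2 kcal/mol in electronic energy above the separated molecules at B3LYP-D3(BJ)/def2-SVP in the gas phase.

Now the whole path from end to end. The calculation has a reaction energy of -49.4 kcal/mol between the minima at the two ends of the path, in free energy (harmonic, 1 atm) at ωB97M-V/def2-TZVP//B3LYP-D3(BJ)/def2-SVP in the gas phase.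

One question remains: how high is the climb from the complex? The answer is a barrier that comes to 20.0 kcal/mol above the complex of the two partners, in free energy (harmonic, 1 atm) at ωB97M-V/def2-TZVP//B3LYP-D3(BJ)/def2-SVP in the gas phase. The blind forecast of 22.0 kcal/mol for the barrier in free energy (harmonic, 1 atm) above the complex of the two partners at ωB97M-V/def2-TZVP//B3LYP-D3(BJ)/def2-SVP in the gas phase proved 2.0 kcal/mol too high, which counts as a hit.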